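The forecaster's first thought on seeing `C[C@@H:1]([CH2:5][CH:8]=[CH2:7])[C:6](F)=[CH2:3]>>C/[CH:1]=[C:6](/F)[CH2:3][CH2:7][CH:8]=[CH2:5]` went to the chain of six carbons with a double bond at each end. Along the drawing that chain runs C3, C6, C1, C5, C8, C7, with a methyl group on C1 and a fluorine on C6. C5-C1 is the single bond in the middle of the chain, and it breaks. The two end carbons, C7 and C3, join, so C7-C3 forms. C6-C3 drops to a single bond and so does C7-C8; C1-C6 rises to a double bond and so does C8-C5. The step drawn here, read from left to right, is a Cope rearrangement.

The forecaster pictured the six atoms as a boat-shaped ring at the transition state. It reasoned that the two allyl halves would lie eclipsed in that shape. The forecaster expected this eclipsing to cost extra energy, and it expected a further cost from an antibonding contact between C6 and C8. The forecaster concluded that the barrier should stand above that of the staggered alternative. The forecaster thought the methyl group on C1 would stabilize the allyl-like fragment developing at that end. It reasoned that C5-C1 should lengthen readily. The forecaster judged that the fluorine on C6 should have a small net effect on the barrier. It expected the product to be the more stable side because of its more substituted alkene. The forecaster inferred that the transition state should be not late. It assumed that the bond changes of a pericyclic step would be synchronous, and it concluded that the transition state should be central. The forecaster expected C5-C1 to stand somewhat longer than C7-C3 at that point because of the methyl group. It guessed a distance for each of those two bonds and one figure for the barrier.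

Now for the calculation. Here the level is ωB97M-V/def2-TZVP//B3LYP-D3(BJ)/def2-SVP in the gas phase, energies are told in electronic energy and a barrier is measured from the reactant at its lowest located minimum, save where something else is named. This step's numbers are for its boat transition state. The energy balance of the step comes to a 0.3 kcal/mol reaction energy between the reactant and the product, each at its lowest located minimum, in electronic energy at ωB97M-V/def2-TZVP//B3LYP-D3(BJ)/def2-SVP in the gas phase. For the climb itself the calculation gives a barrier of 45.0 kcal/mol above the reactant at its lowest located minimum, in electronic energy at ωB97M-V/def2-TZVP//B3LYP-D3(BJ)/def2-SVP in the gas phase. The blind forecast of 38.5 kcal/mol for the barrier in electronic energy above the reactant at its lowest located minimum at ωB97M-V/def2-TZVP//B3LYP-D3(BJ)/def2-SVP in the gas phase turned out 6.5 kcal/mol too low.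

Next come the two bonds a chemist would draw the arrows through. The bond between the two end carbons has a C7-C3 distance of 1.55 Å at the product end of the path, and the optimised structure has a C7-C3 distance of 2.19 Å at the transition state. The forecast of 2.14 Å for C7-C3 turned out 0.05 Å too short, which counts as a hit. The middle bond of the chain opens with a C5-C1 distance of 1.55 Å at the reactant end of the path, and the computed saddle has a C5-C1 distance of 2.18 Å at the transition state. The forecast of 2.26 Å for C5-C1 turned out 0.08 Å too long, which counts as a hit. Set side by side, C7-C3 at the transition state, 2.19 Å, and C5-C1, 2.18 Å, are about the same.

Lengths tell one part of the story, and bond orders and charges tell another. The charges are IAO charges and the bond orders are of Wiberg's kind, in the IAO basis, at B3LYP-D3(BJ)/def2-SVP. The same structure has C7-C3 with a bond order of 0.41 at the transition state and C5-C1 with a bond order of 0.41. On the side of the new double bonds stand C8-C5 with a bond order of 1.46 and C1-C6 with a bond order of 1.39. On the side of the old double bonds stand C7-C8 with a bond order of 1.47 and C6-C3 with a bond order of 1.43.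

Now the atoms at the two ends of the chain. The path opens with C7 with a charge of -0.29 e at the reactant end of the path and arrives at C7 with a charge of -0.26 e at the transition state. Its partner in the new bond has C3 with a charge of -0.37 e at the reactant end of the path, then C3 with a charge of -0.31 e at the transition state. At the middle bond of the chain, the path opens with C5 with a charge of -0.23 e at the reactant end of the path, then C5 with a charge of -0.26 e at the transition state. The other atom of that bond has C1 with a charge of -0.11 e at the reactant end of the path, then C1 with a charge of -0.15 e at the transition state.

As for the course of the path, the path runs in one stage. C7-C3 has covered 42% of the way to its product bond order at the transition state, and C5-C1 has covered 57% of the way to its product bond order. On average the two forming and breaking bonds stand at 50% of their change in bond order. The blind forecast that the transition state would be central holds: this is a central transition state.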